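What did the forecaster have in hand, and what was missing? It had the two drawn molecules, the list of bonds that change, and the method to be used. It had no energy, no length and no bond order from any calculation. To fix the names, partner A is `[CH2:8]=[CH:4][C:9](=[CH2:1])Br`, which bears C1, C4, C8 and C9, and partner B is `O=C1[CH:3]=[CH:6]C(=O)N1`, which bears C3 and C6.

The drawing alone says this. Partner A is a chain of four carbons, C1, C9, C4 and C8, with bromine on C9. Partner B is a five-membered ring holding nitrogen and two carbonyl groups, with C3 and C6 joined by a double bond. In the product a new ring of carbons stands beside the old one. C8-C3 forms and C1-C6 forms. C4-C9 rises to a double bond. C8-C4 drops to a single bond, C9-C1 drops to a single bond, and C3-C6 drops to a single bond. At the transition state the reacting atoms form a ring of six atoms, and the approach is endo.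

How would one reason from there? The forecaster reasoned that electrons would flow from the brominated chain to the ring with its two carbonyl groups. It thought that bromine on C9 would weight the neighbouring end C1 somewhat, so that C1 should run slightly ahead of C8. The forecaster argued that the symmetry of the other molecule would keep this imbalance mild, so that C1-C6 was expected to be the shorter of the two new contacts and C8-C3 the longer. On the energy, the forecaster assumed that the electronic part would be small, and that joining two molecules into one and freezing their rotations would add an entropic penalty on top. The forecaster judged that the transition state would lie early, since the new bonds should still be long beside their final lengths and the chain should be only partly bent toward the product.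

Which quantity has to be known to begin with? The distances across the two gaps. The optimised saddle point has C8-C3 measuring 2.29 Å at the transition state. On that contact, the forecast of 2.30 Å for C8-C3 came out 0.01 Å too long, which counts as a hit. What of the other gap, at the end next to bromine? There the structure shows C1-C6 measuring 2.27 Å at the transition state. The forecast of 2.20 Å for C1-C6 came out 0.07 Å too short, which counts as a hit. For scale, the path ends with C8-C3 measuring 1.54 Å at the product end of the path and C1-C6 measuring 1.54 Å.

A distance says nothing directly about how much bond there is, and that needs its own measure. A word on definitions: bond orders are Wiberg bond orders in the IAO basis and charges are IAO charges. By that measure C8-C3 has made 31% of its change in bond order at the transition state, and C1-C6 has made 33% of its change in bond order. Seen as a pair, the two forming bonds have made 32% of their change in bond order on average. Concerning the position of the saddle point on the path, the blind forecast that the transition state would be early holds: the transition state is early.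

How much charge has crossed between the two molecules at that point? In the calculation partner A has given up 0.13 e of charge at the transition state, and partner B has taken up 0.13 e of charge at the transition state.

What remains is the height of the climb, and a height needs a convention before it means anything. Here it is: unless something else is named, an energy here is a free energy (harmonic, 1 atm) at B3LYP-D3(BJ)/def2-SVP in the gas phase, and a barrier is counted from the separated molecules. What makes up the electronic part? The computed split says that the 17.8 kcal/mol of electronic energy to distort partner A, the 7.7 kcal/mol of electronic energy to distort partner B and the electronic interaction energy of -19.5 kcal/mol between them add up to the barrier of 6.0 kcal/mol in electronic energy above the separated molecules at B3LYP-D3(BJ)/def2-SVP in the gas phase. And with the thermal terms included? The calculation finds a 20.7 kcal/mol barrier in free energy (harmonic, 1 atm) above the separated molecules at B3LYP-D3(BJ)/def2-SVP in the gas phase. Against this value, the blind forecast of 27.0 kcal/mol for the barrier in free energy (harmonic, 1 atm) above the separated molecules at B3LYP-D3(BJ)/def2-SVP in the gas phase came out 6.3 kcal/mol too high.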